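Notes to self on the fluorobenzyl bromide step: `n1c2c(ccc(c2)NC(=O)c2[c:8](nn3c2cccc3)[O-:4])n(-c2ccccc2)n1.c1cc([CH2:3][Br:7])ccc1F>>c12n(-c3ccccc3)nnc1cc(cc2)NC(=O)c1c2n(cccc2)n[c:8]1[O:4][CH2:3]c1ccc(F)cc1.[Br-:7]`

At first sight the forecaster pictured the anionic oxygen O4 attacking the benzylic carbon C3 and expelling bromide. The forecaster reasoned that the anion's charge would give the barrier no free drive. It reasoned that the attraction between the partners would count in the reactant picture and would be partly given up at the transition state. The forecaster thought the charge on O4 would spread into the fused ring and the neighbouring amide carbonyl. It also expected the big arm on the amide nitrogen to spread that charge further. All of that should make the oxygen less reactive and push the barrier up. Pulling the other way, the forecaster expected an open benzylic carbon, help from its ring at the transition state and a good leaving group in bromide. It thought the para fluorine would matter little. Weighing these, the forecaster guessed a single figure for the barrier. It reasoned that a benzylic transition state should keep both O4-C3 and C3-Br7 fairly long, and it guessed a length for each.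

Now what the drawing itself gives. In the substrate, O4 sits on C8 of a five-membered ring fused to a six-membered ring, and the ring carbon next to C8 bears the amide carbonyl. In the fluorobenzyl bromide, C3 is a methylene between the fluorinated ring and Br7. As drawn, O4-C3 forms and C3-Br7 breaks.

As drawn, the step is a halide displacement at carbon by an aryloxide.

The source of the energies and geometries is a neural network potential, OrbMol v2.

For the energies, barriers count from the partners' complex, in gas-phase electronic energy, where nothing else is named.

Now the height. The calculation puts the step at a 16.0 kcal/mol barrier. A single initial conformer stands behind the barrier.

The blind guess of 14.0 kcal/mol for the barrier was 2.0 kcal/mol too low.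

On the bonds, GFN2-xTB provided both the charges and the Wiberg bond orders. The saddle point shows an O4-C3 bond order of 0.30 at the transition state beside a C3-Br7 bond order of 0.49. The ring bond to the oxygen comes out with a C8-O4 bond order of 1.30. The three reacting atoms stand with O4-C3-Br7 at 168° at the saddle point. As for the two partners, the substrate has given up charge at the saddle point, and the fluorobenzyl bromide has taken up charge at the transition state.

Then the lengths. For the new bond, the computation returns O4-C3 measuring 1.46 Å at the path's end and an O4-C3 distance of 2.03 Å in the transition structure.

The forecast of 2.00 Å for O4-C3 ended up 0.03 Å too short.

For the bond that breaks, the optimised structures show C3-Br7 at 1.98 Å at the path's reactant end and a C3-Br7 distance of 2.48 Å in the transition state.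

The guess of 2.35 Å for C3-Br7 came out 0.13 Å too short. The potential was built to copy ωB97M-V with def2-TZVPD.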